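I start with the drawing and go atom by atom. The step as drawn is `FC(F)(F)[C:5]1=[CH:3][C@@H:7](F)[O:4]1>>FC(F)(F)[C:5](/[CH:3]=[CH:7]/F)=[O:4]`.

The reactant holds a four-membered ring. I walk round it. C5 carries the trifluoromethyl group and is double-bonded to C3. C3 carries one hydrogen and sits between C5 and C7. C7 carries fluorine and one hydrogen, and the drawing gives it a defined configuration. O4 links C7 back to C5. So fluorine sits directly on one end of the bond that must go, and the trifluoromethyl group sits on the carbon attached to the other side of O4.

Now the bonds. O4-C7 breaks. The ring is open. Going by the drawn product, C5-C3 drops to a single bond. C3-C7 rises to a double bond. O4-C5 rises to a double bond. Oxygen ends up attached to C5 alone, as a carbonyl oxygen. C7 is a stereocentre no more. I commit to that bookkeeping.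

As drawn, from left to right, this step is a four-electron ring opening of a 2H-oxete.

Three questions remain. How high is the saddle point between these two structures? How far does that height move when I change the kind of energy? Where does the step end?

I need a convention now: barriers are counted from the reactant at its lowest located minimum; unless something else is named they are given in electronic energy, in the gas phase, at ωB97M-V/def2-TZVP//B3LYP-D3(BJ)/def2-SVP. The bare climb comes out as a barrier of 20.5 kcal/mol in electronic energy above the reactant at its lowest located minimum at ωB97M-V/def2-TZVP//B3LYP-D3(BJ)/def2-SVP in the gas phase.

I take zero-point energy on board, and the step has a barrier of 19.3 kcal/mol in electronic energy with zero-point energy above the reactant at its lowest located minimum at ωB97M-V/def2-TZVP//B3LYP-D3(BJ)/def2-SVP in the gas phase. Enthalpy is next, and I write down a barrier of 19.2 kcal/mol in enthalpy above the reactant at its lowest located minimum at ωB97M-V/def2-TZVP//B3LYP-D3(BJ)/def2-SVP in the gas phase. I move on to free energy, where the calculation has a barrier of 19.3 kcal/mol in free energy (harmonic, 1 atm) above the reactant at its lowest located minimum at ωB97M-V/def2-TZVP//B3LYP-D3(BJ)/def2-SVP in the gas phase. Then I treat the low modes after Grimme, and I note a barrier of 19.3 kcal/mol in free energy (low modes after Grimme, 1 atm) above the reactant at its lowest located minimum at ωB97M-V/def2-TZVP//B3LYP-D3(BJ)/def2-SVP in the gas phase.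

One choice remains. A standard state is the reference concentration of each dissolved species to which a free energy is referred. I switch to that reference and note a barrier of 19.3 kcal/mol in free energy (harmonic, 1 M) above the reactant at its lowest located minimum at ωB97M-V/def2-TZVP//B3LYP-D3(BJ)/def2-SVP in the gas phase. With the low modes after Grimme once again, I arrive at a barrier of 19.3 kcal/mol in free energy (low modes after Grimme, 1 M) above the reactant at its lowest located minimum at ωB97M-V/def2-TZVP//B3LYP-D3(BJ)/def2-SVP in the gas phase.

That leaves the end of the step. The path ends with a reaction energy of -22.8 kcal/mol in electronic energy between the minima at the two ends of the path at ωB97M-V/def2-TZVP//B3LYP-D3(BJ)/def2-SVP in the gas phase. The step also has a reaction energy of -27.3 kcal/mol in electronic energy between the minima at the two ends of the path at B3LYP-D3(BJ)/def2-SVP in the gas phase.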